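Which bonds have to be made and broken here? Look at `C=[C:9]=[CH:7][C:4](=C)[C:3](C)(C)[CH3:6]>>C[C:3](C)=[CH2:6].C=[CH:9][CH:7]=[C:4]=C`: you need C9-H6 to form, and you need C6-H6 and C3-C4 to break. A carbon-hydrogen bond forms, a carbon-carbon bond breaks, a carbon-hydrogen bond breaks, two carbon-carbon single bonds become double bonds and a carbon-carbon double bond becomes a single bond: this step and the other members of its class, steps that start from one molecule, taken from two public data sets and computed anew, share this pattern of bonds. The sorting looks at the changing bonds and at which of them share an atom, at nothing beyond in the molecule; the members hold up to 10 non-hydrogen atoms.

What sits at the reacting atoms in this case? The reactant is a single open-chain hydrocarbon. C9 is the central carbon of an allene unit: one double bond joins it to a terminal methylene, and the other joins it to C7, which carries one hydrogen. A single bond joins C7 to C4. C4 bears a terminal methylene through a double bond and a tert-butyl group through C3. C3 holds two methyl groups and the methyl carbon C6, and H6 is one of the three hydrogens on C6. Which atom takes H6? You can read it off the labels: C9, which bears no hydrogen in the reactant. At the saddle point the reacting atoms H6, C9, C7, C4, C3 and C6 form a ring of six atoms. The products are `[CH2:6]=[C:3](C)C`, where C3-C6 rises to a double bond, and `C=[C:4]=[CH:7][CH:9]=C`, where C4-C7 rises to a double bond, C7-C9 drops to a single bond and C9 bears the former H6.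

B3LYP-D3(BJ)/def2-SVP, gas phase, for energies, geometries and harmonic frequencies alike; in this class one molecule passes through the saddle point, and both barriers count from the minimum at the reactant end of the path. Zero-point energy is what a molecule's vibrations keep at absolute zero; a barrier takes in its change from starting point to saddle point. -4.2 kcal/mol: that is the correction of this step, whose barrier is 64.7 kcal/mol in electronic energy and 60.5 kcal/mol with zero-point energy. Over 41 counted steps of the class: a median correction of -4.3 kcal/mol, -5.2 kcal/mol to -3.6 kcal/mol for four in five; this step's correction lies inside that range. Taking 4.3 kcal/mol off the electronic barrier of each of these steps gave the one with zero-point energy to within 0.9 kcal/mol in at least four cases in five: the margin to keep. Tried on this step: 64.7 kcal/mol with 4.3 kcal/mol taken off comes to 60.4 kcal/mol; the calculation gives 60.5 kcal/mol: 0.1 kcal/mol off, inside the margin. This step's electronic barrier is better taken from ωB97M-V/def2-TZVP, which on the same geometries gives 73.7 kcal/mol.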